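Groups first, straight off the drawing: `FC(F)[C:9]#[N+:5][S-:6].CO[C@@H](C)[CH:8]=[O:4]>>CO[C@@H](C)[C@@H:8]1[S:6][N:5]=[C:9](C(F)F)[O:4]1`. On the left, the nitrile sulfide `FC(F)[C:9]#[N+:5][S-:6]` has a carbon, C9, that bears a difluoromethyl group and is otherwise bonded only to N5. The chain runs from C9 through N5 to S6, with a triple bond C9-N5, a formal plus on N5 and a formal minus on the terminal atom S6. The partner `CO[C@@H](C)[CH:8]=[O:4]` is an aldehyde. Its carbonyl carbon C8 carries one hydrogen, the doubly bonded oxygen O4, and a neighbouring carbon that bears a methoxy group, a methyl group and one hydrogen. That neighbouring carbon is a stereocentre, drawn with a defined configuration on both sides of the arrow.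

The step drawn here, read from left to right, is a 1,3-dipolar cycloaddition of a nitrile sulfide to a carbonyl group.

Now the connections, for my own later use. The two ends of the nitrile sulfide are C9 and S6, and the two ends of the carbonyl group are C8 and O4. Two bonds form: C9-O4 joins the carbon bearing the difluoromethyl group to the carbonyl oxygen, and S6-C8 joins the sulfur to the carbonyl carbon. So the sulfur ends up on the former aldehyde carbon, and the oxygen ends up on the carbon of the nitrile sulfide. No bond is lost outright. O4-C8 drops to a single bond. C9-N5 is drawn triple on the left and double on the right. The formal charges are gone on the product side, with N5 and S6 both neutral as drawn.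

The product `CO[C@@H](C)[C@H:8]1[O:4][C:9](C(F)F)=[N:5][S:6]1` holds a five-membered ring of one oxygen, one sulfur, one nitrogen and two carbons. Walking round it by label: C8 is bonded to S6 and O4, O4 to C9, C9 to N5, and N5 to S6. C9 still bears the difluoromethyl group. C8 keeps its hydrogen and its side chain, now has four neighbours, and is drawn as a stereocentre of its own, right next to the one that carries the methoxy group.

At B3LYP-D3(BJ)/def2-SVP in the gas phase: electronic energies, counted from the complex of the two partners; a bond's progress is the share made of its change in Wiberg bond order between the path's two ends. The barrier comes to 9.4 kcal/mol, the reaction energy to -29.0 kcal/mol. The saddle point has C9-O4 at 1.99 Å (bond order 0.28) and S6-C8 at 2.57 Å (bond order 0.35). At the saddle point the two forming bonds have come 31% of their way on the mean; its class, 56 steps computed alike, has a median of 32%, with eight of ten from 29% to 34%: this step lies inside that span. Halved at the median of their reaction energies, -23.5 kcal/mol, these steps show a median of 31% at the saddle points of the more downhill half and of 32% in the other half: within a point of each other: in this class the two halves do not part; this step is of the more downhill half. Beside two other classes computed alike, from the most downhill on, each with its median reaction energy and the median of how far the bonds have come at its saddle points: a 1,3-dipolar cycloaddition of a nitrile sulfide to an alkyne, 382 steps: -75.1 kcal/mol, 18%; this step's class, 56 steps: -23.5 kcal/mol, 32%; a 1,3-shift of a silyl group from nitrogen to oxygen, 90 steps: +4.7 kcal/mol, 50%. A next step of this step's class has 3 points to allow for around the class's median: eight of ten or more of its steps keep within that. On the same geometries the more reliable ωB97M-V/def2-TZVP puts this step's reaction energy about 8 kcal/mol lower than B3LYP-D3(BJ)/def2-SVP does, which would make it about -37 kcal/mol. At ωB97M-V/def2-TZVP the median reaction energy for this step's class would be about -36 kcal/mol in place of -23.5 kcal/mol. At ωB97M-V/def2-TZVP the median reaction energy for the 1,3-dipolar cycloaddition of a nitrile sulfide to an alkyne would be about -83 kcal/mol in place of -75.1 kcal/mol.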